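Student: In this ring closure a nitrogen chain hands a hydrogen to a methylene end while a small ring forms; how do I follow that along the path, and where does the top of the climb lie?

Start at the reactant end, with every bond still as drawn. The reactant is `C[C:8](N/[N:4]=[N:5]/[NH2:1])=[CH2:7]`. Read it from the carbon side. C8 carries a methyl group, a double bond to the methylene carbon C7, and an amino nitrogen. That nitrogen is joined to N4, N4 is double-bonded to N5, and N5 holds the terminal amino nitrogen N1, one of whose hydrogens is H1. The product is `[H]/[N:1]=[N:5]/[N:4]1N[C:8]1(C)[CH3:7]`. In it C8, the amino nitrogen and N4 make a ring of three atoms, C7 has become a methyl carbon, and N1 is double-bonded to N5.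

Now list what must happen. C8-N4 forms, and that closes the small ring. C7-H1 forms and N1-H1 breaks, so H1 travels from one end of the chain to the other. C8-C7 drops to a single bond, N4-N5 drops to a single bond, and N1-N5 rises to a double bond. The reacting atoms N1, H1, C7, C8, N4 and N5 form a ring of six atoms at the transition state.

Three questions stay open. Does the ring closure go along with the hydrogen transfer, or does one of them come ahead of the other? Where on the path is the transition state? How high is it?

Two conventions come ahead of the numbers. For the energies, barriers are counted from the minimum at the reactant end of the path; unless something else is named they are given in electronic energy, in the gas phase, at B3LYP-D3(BJ)/def2-SVP. For the bonds, the charges are IAO charges and the bond orders are of Wiberg's kind, in the IAO basis.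

Look now at a point on the way up, and keep your eye on two things: the distance from C8 to N4, and where H1 stands between N1 and C7. In the calculation, 25% into the stretch of the path in which the bonds change, the electronic energy at B3LYP-D3(BJ)/def2-SVP in the gas phase stands at 58.9 kcal/mol above the minimum at the reactant end of the path; C7-H1 is 2.16 Å long (bond order 0.05), C8-N4 is 1.83 Å long (0.26), N1-H1 is 1.04 Å long (0.85).

Next, turn to H1 itself. On the far side of the top the thing to check is which of its two neighbours holds it, and what the ring bond looks like there. The computed path shows that 75% into that stretch the energy stands at 60.0 kcal/mol; C7-H1 is 1.35 Å long (bond order 0.59), C8-N4 is 1.57 Å long (0.76), N1-H1 is 1.42 Å long (0.33).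

Set these two points side by side yourself, bond by bond. As for the sequence of ring closure and hydrogen arrival, along the path C7-H1 lags behind C8-N4. For the departure of H1 from nitrogen, along the path C8-N4 changes before N1-H1.

Where is the top? According to the calculation, the transition state comes at 63% of the stretch of the path in which the bonds change.

That leaves the height. The path's own top corresponds to a 67.3 kcal/mol barrier in electronic energy above the minimum at the reactant end of the path at B3LYP-D3(BJ)/def2-SVP in the gas phase. A single-point energy on the same geometries yields a 66.2 kcal/mol barrier in electronic energy above the minimum at the reactant end of the path at ωB97M-V/def2-TZVP//B3LYP-D3(BJ)/def2-SVP in the gas phase.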